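Question: along what path does the step `C/[C:7](C1CC1)=[S+:5]\[O-:3].CC(=O)[C:6]#[CH:2]>>CC(=O)[C:6]1=[CH:2][C@@:7](C)(C2CC2)[S:5][O:3]1` run, how high is its barrier, and in what order do its new bonds appear?

Answer: two bonds have to be made, C7-C2 and O3-C6. Nothing drawn on the left is lost outright; two multiple bonds give up order instead. C7-S5 drops to a single bond, and the triple bond C2-C6 becomes a double bond. The step drawn here, read from left to right, is a 1,3-dipolar cycloaddition of a sulfine (a thiocarbonyl oxide) to an alkyne.

Read the partners atom by atom. In the sulfine, C7 carries a methyl group and a cyclopropyl group and is doubly bonded to S5. S5 bears the formal positive charge and is joined to O3, which bears the formal negative charge. In the alkyne, C2 carries the hydrogen and C6 carries the acetyl group. The new links join the two ends of the sulfine's three-atom chain to the two alkyne carbons: C7 goes to the hydrogen-bearing C2, and O3 goes to the acetyl-bearing C6. Drawn on the right, C6, C2, C7, S5 and O3 make a ring of five atoms, and the formal charges are gone. C7 has four neighbours there: the methyl carbon, the cyclopropyl carbon, S5 and C2. C2 has three: the hydrogen, C6 and C7. C6 also has three: the acetyl carbon, C2 and O3. O3 now has two neighbours, S5 and C6, where it had one.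

Several things stay open. Where on the path does the transition state lie? How high is it? Do C7-C2 and O3-C6 appear together, or one after the other?

Two conventions apply from here on. By bond order is meant the Wiberg bond order in the IAO basis, by charge the IAO charge. Barriers are counted from the complex of the two partners; unless something else is named they are given in electronic energy, in the gas phase, at B3LYP-D3(BJ)/def2-SVP.

The shape of the path comes in here: the path runs in one stage. As for the position of the transition state, the transition state comes at 36% of the stretch of the path in which the bonds change. Judged by how far the bond changes have come, the transition state is early.

At that saddle point the atoms to look at are the pair C7 and C2 and the pair O3 and C6. At 36% of the stretch of the path in which the bonds change the electronic energy at B3LYP-D3(BJ)/def2-SVP in the gas phase is 21.2 kcal/mol above the complex of the two partners, with C7-C2 at 2.11 Å (bond order 0.39), O3-C6 at 2.28 Å (0.23).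

How high is the climb? The calculation finds a barrier of 21.2 kcal/mol in electronic energy above the complex of the two partners at B3LYP-D3(BJ)/def2-SVP in the gas phase. Beside it stands a barrier of 27.6 kcal/mol in electronic energy above the complex of the two partners at ωB97M-V/def2-TZVP//B3LYP-D3(BJ)/def2-SVP in the gas phase.

Which of the two new bonds moves first? Along the path C7-C2 changes before O3-C6, and at the transition state, C7-C2 is further along than O3-C6. For the midpoint of each change, C7-C2 reaches half of its change at 42% of the stretch of the path in which the bonds change, and O3-C6 reaches half of its change at 61% of that stretch.

The same two pairs of atoms are the ones to look at next, now on the far side of the saddle point. At 99% of the stretch of the path in which the bonds change the electronic energy at B3LYP-D3(BJ)/def2-SVP in the gas phase is 29.9 kcal/mol below the complex of the two partners, with C7-C2 at 1.56 Å (bond order 0.97), O3-C6 at 1.44 Å (0.97). At 99% of that stretch the path is not yet at its end: the energy there lies 22.9 kcal/mol above the minimum at the product end of the path. The step comes out with a -52.8 kcal/mol reaction energy in electronic energy between the minima at the two ends of the path at B3LYP-D3(BJ)/def2-SVP in the gas phase. The def2-SVP basis is too small for the bonds of oxidised sulfur. On the same geometries the more reliable ωB97M-V/def2-TZVP gives this step a reaction energy of -45.2 kcal/mol.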